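What does it cost these two molecules to react, and what does the structure at the top of the climb look like?

Let us take it slowly, and begin with what the forecaster could see: the drawn structures, the list of bonds that change, the level of theory, the medium and the question asked. It could see no number of the calculation. You can put yourself in the same seat, so here is the reaction as drawn: `C[c:7]1[n:6][n:4][cH:1][n:3][n:2]1.CC(=O)O[CH:8]=[CH2:5]>>CC(=O)O[C@@H:8]1[C@H:1]2[N:4]=[N:6][C@:7](C)([N:2]=[N:3]2)[CH2:5]1`.

As drawn, from left to right, this step is a Diels-Alder reaction of an azine with an alkene.

Partner A is `C[c:7]1[n:6][n:4][cH:1][n:3][n:2]1`, which bears C1, N2, N3, N4, N6 and C7, and partner B is `[CH2:5]=[CH:8]OC(C)=O`, which bears C5 and C8. The six-membered ring of partner A is built from C7, N6, N4, C1, N3 and N2. C7 carries a methyl group and C1 a hydrogen. In partner B, C8 carries the oxygen of the ester group and C5 is the methylene end. Now read across the arrow. The bonds that form are C7-C5 and C1-C8, so a two-carbon bridge spans the ring between C1 and C7. C5-C8 drops to a single bond, while N2-N3 and N6-N4 each rise to a double bond.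

From here on, follow the forecaster's thinking. The forecaster reasoned that four ring nitrogens would drain the pi system and that the ring would react through its low-lying empty orbital. The forecaster thought that the ester oxygen on C8 would push electron density toward C5 and that C5 would be the nucleophilic end. A methyl group on C7 was expected to slow attack at that carbon. The forecaster concluded that polarisation would still dominate and that C7-C5 should be noticeably shorter than C1-C8 at the transition state. The forecaster argued that well-matched orbitals should keep the barrier down and that the methyl group should add to it. The forecaster expected a strongly exothermic step and therefore an early transition state, with both forming bonds still long and both molecules barely perturbed.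

Now we can open the calculation, one question at a time. What follows is electronic energy at ωB97M-V/def2-TZVP on geometries from B3LYP-D3(BJ)/def2-SVP in the gas phase wherever nothing else is named, with each barrier counted from the separated molecules.

Take the frontier orbitals of the two molecules to begin with, where the calculation places the LUMO of partner A at -3.0 eV at B3LYP-D3(BJ)/def2-SVP and the HOMO of partner B at -7.0 eV at B3LYP-D3(BJ)/def2-SVP. The opposite pairing involves the HOMO of partner A at -6.5 eV at B3LYP-D3(BJ)/def2-SVP and the LUMO of partner B at -0.5 eV at B3LYP-D3(BJ)/def2-SVP. The gap from the HOMO of partner B to the LUMO of partner A at B3LYP-D3(BJ)/def2-SVP, 4.0 eV, is smaller than the gap from the HOMO of partner A to the LUMO of partner B at B3LYP-D3(BJ)/def2-SVP, 6.0 eV.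

Next comes the energy of the whole step, and here the calculation arrives at a reaction energy of -25.2 kcal/mol in electronic energy between the separate, relaxed molecules of the two sides at ωB97M-V/def2-TZVP//B3LYP-D3(BJ)/def2-SVP in the gas phase.

That brings us to the cost you asked about. Keeping the structures of the saddle point and of the minima on both sides as B3LYP-D3(BJ)/def2-SVP gave them, the barrier in electronic energy above the separated molecules in the gas phase is 10.1 kcal/mol at B3LYP-D3(BJ)/def2-SVP, 9.3 kcal/mol at B3LYP-D3(BJ)/6-31G(d), 14.0 kcal/mol at B3LYP-D3(BJ)/def2-TZVP, 6.4 kcal/mol at PBE0-D3(BJ)/def2-SVP and 14.1 kcal/mol at ωB97M-V/def2-TZVP. The blind forecast of 17.0 kcal/mol for the barrier in electronic energy above the separated molecules at ωB97M-V/def2-TZVP//B3LYP-D3(BJ)/def2-SVP in the gas phase lies 2.9 kcal/mol over the calculated value.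

Let us look at the structure itself. The calculation locates a saddle with a single imaginary frequency of 505i cm-1, and the path has a single stage.

Start with one of the two new bonds, where the optimised structure has C7-C5 at 2.05 Å at the transition state. The forecast of 2.15 Å for C7-C5 is 0.10 Å longer than the calculated value and counts as a hit.

Its partner on the other side of the ring comes out with C1-C8 at 2.19 Å. The forecast of 2.55 Å for C1-C8 is 0.36 Å longer than the calculated value.

For scale, the finished bonds have C7-C5 at 1.55 Å at the product end of the path and C1-C8 at 1.56 Å.

Lengths are one ruler, and bond orders are another. Bond orders are Wiberg bond orders in the IAO basis and charges are IAO charges, at B3LYP-D3(BJ)/def2-SVP. The new bonds carry a C7-C5 bond order of 0.44 at the transition state and a C1-C8 bond order of 0.34. Inside the ring the calculation has an N2-N3 bond order of 1.61 and an N6-N4 bond order of 1.62, and the old alkene link stands at a C5-C8 bond order of 1.43.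

C7-C5 has covered 46% of the way to its product bond order, and C1-C8 has covered 36% of the way to its product bond order. On average the two forming bonds stand at 41% of their change in bond order.

As for the overall look of this structure, the blind forecast that the transition state would be early does not hold: the saddle point is central.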